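At the reactant end of the path lies `COc1ccccc1C[S@@H+:5][Si-:7](C)C`. As drawn, the sulfur atom S5 carries three substituents: the hydrogen H5, the silicon atom Si7 and a methylene group that links it to a benzene ring. That ring has a methoxy group on the carbon next to the one bearing the methylene group. Besides S5, the silicon atom Si7 carries two methyl groups and no hydrogen. The formal charges stand on these two atoms, positive on S5 and negative on Si7.

The change as drawn is `COc1ccccc1C[S@@H+:5][Si-:7](C)C>>COc1ccccc1C[S:5][SiH:7](C)C`. As drawn, from left to right, this step is a shift of a hydrogen from sulfur to silicon in the Lewis adduct of a silylene with a single thiol molecule, the second half of the insertion into the S-H bond, computed in the gas phase.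

On the right-hand side of the drawing, S5 carries two substituents, the methylene group and Si7. There Si7 carries four: S5, the former H5 and the two methyl groups. Both formal charges are gone from the drawing. A comparison of the two sides shows that Si7-H5 forms and S5-H5 breaks, with the atom H5 passing from S5 to its neighbour Si7. The ring and its methoxy group are drawn alike on both sides.

Following this passage along the path calls for two conventions. Energies are given in electronic energy at B3LYP-D3(BJ)/def2-SVP in the gas phase and a barrier is counted from the minimum at the reactant end of the path, unless something else is named. By bond order is meant the Wiberg bond order in the IAO basis.

The two distances to follow are Si7-H5 and S5-H5, which share the atom H5. 9% into the stretch of the path in which the bonds change, the electronic energy at B3LYP-D3(BJ)/def2-SVP in the gas phase stands at 7.0 kcal/mol above the minimum at the reactant end of the path; Si7-H5 is 2.29 Å long (bond order 0.07), S5-H5 is 1.37 Å long (0.89).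

Where does the transition state for the passage of H5 from S5 to Si7 lie? The transition state is reached at 64% of the stretch of the path in which the bonds change.

How high is the barrier to carrying H5 across from S5 to Si7? The step has a barrier that comes to 10.4 kcal/mol above the minimum at the reactant end of the path, in electronic energy at B3LYP-D3(BJ)/def2-SVP in the gas phase. Beside it stands a barrier that comes to 14.4 kcal/mol above the minimum at the reactant end of the path, in electronic energy at ωB97M-V/def2-TZVP//B3LYP-D3(BJ)/def2-SVP in the gas phase.

How far have Si7-H5 and S5-H5 changed at that transition state? At the transition state the two forming and breaking bonds stand, on average, at 58% of their change in bond order; under 40% counts as early and over 60% as late, so it is central; the per cent of the stretch measures something else, the place on the way. Along the path the bonds change in one stage.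

The bonds to look at here are Si7-H5 and S5-H5. 75% into the stretch of the path in which the bonds change, the electronic energy at B3LYP-D3(BJ)/def2-SVP in the gas phase stands at 9.6 kcal/mol above the minimum at the reactant end of the path; Si7-H5 is 1.59 Å long (bond order 0.67), S5-H5 is 1.78 Å long (0.29).

The point at 75% of that stretch is not the path's end: its energy stands 62.5 kcal/mol above the minimum at the product end of the path. The step as a whole has a -52.9 kcal/mol reaction energy between the minima at the two ends of the path, in electronic energy at B3LYP-D3(BJ)/def2-SVP in the gas phase.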